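In which orientation does the bromoalkyne `C#CBr` add across the nitrile sulfide `O=C(c1cccc(C#[N+][S-])c1)C(F)(F)F`, and how high is the barrier on each of the two paths?

In `O=C(c1cccc([C:2]#[N+:5][S-:9])c1)C(F)(F)F` the reacting chain runs from C2 through N5 to S9. C2 carries the aryl ring, and the trifluoroacetyl group stands meta to that link on the ring. C2 is joined to N5 by a triple bond as drawn. N5 bears a formal positive charge and S9 a formal negative charge, and neither of them carries a substituent. In `Br[C:4]#[CH:8]` the two reacting carbons are joined by a triple bond: C4 carries the bromine and C8 carries a hydrogen.

The dipole has two ends and the alkyne has two carbons, so the molecules can be joined in two ways. On the substituted carbon at sulfur path, `O=C(c1cccc([C:2]#[N+:5][S-:9])c1)C(F)(F)F.Br[C:4]#[CH:8]>>O=C(c1cccc(-[c:2]2[n:5][s:9][c:4](Br)[cH:8]2)c1)C(F)(F)F`, C2-C8 forms and S9-C4 forms. On the substituted carbon at carbon path, `O=C(c1cccc([C:2]#[N+:5][S-:9])c1)C(F)(F)F.Br[C:4]#[CH:8]>>O=C(c1cccc(-[c:2]2[n:5][s:9][cH:8][c:4]2Br)c1)C(F)(F)F`, C2-C4 forms and S9-C8 forms. Each product holds a five-membered ring of one sulfur, one nitrogen and three carbons. In `O=C(c1cccc(-c2cc(Br)sn2)c1)C(F)(F)F` the bromine stands on the ring carbon bonded to sulfur, and the hydrogen-bearing ring carbon stands beside the aryl-bearing carbon. In `O=C(c1cccc(-c2nscc2Br)c1)C(F)(F)F` the bromine stands on the ring carbon beside the aryl-bearing carbon, and the hydrogen-bearing ring carbon is bonded to sulfur.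

The forecaster reasoned that S9 would act as the nucleophilic end of the dipole. It reasoned that C2 would be the electrophilic end, pulled on by the aryl ring and its trifluoroacetyl group. The forecaster thought that C4 would tolerate incoming electron density from sulfur, and it thought that C8 would be the better partner for C2. That polarity match should pair S9 with C4 and C2 with C8. The forecaster argued that bromine on C4 would cost energy beside the aryl ring on C2 in the rival path. It judged that bromine next to sulfur would meet no such cost. The forecaster expected that the substituted carbon at sulfur path would have the lower barrier, and it expected a clear margin over the other path.

For the energies, barriers are counted from the separated molecules; unless something else is named they are given in electronic energy, in the gas phase, at ωB97M-V/def2-TZVP//B3LYP-D3(BJ)/def2-SVP. The blind forecast that the substituted carbon at sulfur path would have the lower barrier does not hold: the barrier in electronic energy above the separated molecules at ωB97M-V/def2-TZVP//B3LYP-D3(BJ)/def2-SVP in the gas phase on the substituted carbon at sulfur path, 11.5 kcal/mol, is higher than that on the substituted carbon at carbon path, 10.4 kcal/mol. On the margin between the two paths, the blind forecast of 2.0 kcal/mol for the gap by which the substituted carbon at sulfur path would lie below the other, both barriers taken in electronic energy above the separated molecules at ωB97M-V/def2-TZVP//B3LYP-D3(BJ)/def2-SVP in the gas phase, came out 3.1 kcal/mol too large.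

Computed side by side, the barrier in electronic energy above the separated molecules at ωB97M-V/def2-TZVP//B3LYP-D3(BJ)/def2-SVP in the gas phase of the substituted carbon at sulfur path lies 1.1 kcal/mol above that of the substituted carbon at carbon path. The substituted carbon at carbon path is favoured over the substituted carbon at sulfur path, of the paths computed.

The two transition states are the next question. By bond order is meant the Wiberg bond order in the IAO basis, by charge the IAO charge, at B3LYP-D3(BJ)/def2-SVP. The transition state is early in both paths. The two paths are about the same in the mean share of their change in bond order that the two forming bonds have made, the charge on C2 and the charge on S9, all at the transition state.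

Each structure can now be taken in turn. At the transition state of the substituted carbon at sulfur path, C2-C8 and S9-C4 are about equally far along. Likewise, at the transition state of the substituted carbon at carbon path, S9-C8 and C2-C4 are about equally far along. A number for this comes from the synchronicity: the synchronicity at the transition state of the substituted carbon at sulfur path, 0.98, is larger than that at the transition state of the substituted carbon at carbon path, 0.91.

The alkyne carbons remain. They carry -0.25 e on C8 at the transition state of the substituted carbon at sulfur path and -0.16 e on C4. The same two carbons carry -0.22 e on C4 at the transition state of the substituted carbon at carbon path and -0.20 e on C8.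

Beyond the saddle points lie the two bromo-substituted rings, and for these the reaction energy in electronic energy between the separate, relaxed molecules of the two sides at ωB97M-V/def2-TZVP//B3LYP-D3(BJ)/def2-SVP in the gas phase on the substituted carbon at carbon path, -92.7 kcal/mol, and that on the substituted carbon at sulfur path, -93.0 kcal/mol, are about the same. The barriers can also be read at the level of the geometries, where the barrier in electronic energy above the separated molecules at B3LYP-D3(BJ)/def2-SVP in the gas phase on the substituted carbon at carbon path, 6.8 kcal/mol, and that on the substituted carbon at sulfur path, 7.4 kcal/mol, are about the same.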